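Two bonds have to change in `C[N+:5](C)([O-:3])[CH2:2][C:8]#[C:9]c1ccc(Cl)cc1>>C[N:5](C)[O:3][C:9](c1ccc(Cl)cc1)=[C:8]=[CH2:2]`: C9-O3 has to be made and C2-N5 has to be broken. Read the left side from the nitrogen. N5 carries two methyl groups and a formal positive charge, and O3 on it carries a formal negative charge. N5 is also bonded to the methylene carbon C2, and C2 is bonded to the alkyne carbon C8. The other alkyne carbon, C9, holds a para-chlorophenyl ring. On the right side O3 is bonded to C9 and still holds N5, and both formal charges are gone. C2 has lost N5 and is now a methylene end. The carbon chain is rewired as well: C8-C2 rises to a double bond, and C9-C8, drawn triple on the left, is drawn double on the right. That leaves C8 as the middle of an allene. The methyl groups and the aryl ring stand the same on both sides.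

The step drawn here, read from left to right, is a [2,3] shift of propargylamine N-oxides to O-allenyl hydroxylamines.

The saddle point and the minima on both sides were optimised at B3LYP-D3(BJ)/def2-SVP in gas phase, and every other level in this text is a single point on those geometries. For anyone planning to make this compound, the open questions are plain. How high is the climb from the reactant to the saddle point? How far does that figure differ from one level to the next? And where does the product stand against the reactant?

Unless something else is named, an energy here is an electronic energy at B3LYP-D3(BJ)/def2-SVP in the gas phase and a barrier is counted from the reactant at its lowest located minimum.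

Take the shifts in the barrier before the barriers themselves. Begin with the level that changes the basis set alone: set against B3LYP-D3(BJ)/def2-SVP, B3LYP-D3(BJ)/6-31G(d)//B3LYP-D3(BJ)/def2-SVP moves the barrier, counted from the reactant at its lowest located minimum, by 0.9 kcal/mol: the two values count as about the same; both barriers are in electronic energy in the gas phase. Now change the functional and keep the basis set: set against B3LYP-D3(BJ)/def2-SVP, ωB97X-D/def2-SVP//B3LYP-D3(BJ)/def2-SVP raises the barrier, counted from the reactant at its lowest located minimum, by 5.6 kcal/mol; both barriers are in electronic energy in the gas phase. Keep that functional and change the basis set: set against B3LYP-D3(BJ)/def2-SVP, ωB97X-D/6-311+G(d,p)//B3LYP-D3(BJ)/def2-SVP raises the barrier, counted from the reactant at its lowest located minimum, by 9.6 kcal/mol; both barriers are in electronic energy in the gas phase. One further functional comes on that same basis set: set against B3LYP-D3(BJ)/def2-SVP, M06-2X/6-311+G(d,p)//B3LYP-D3(BJ)/def2-SVP raises the barrier, counted from the reactant at its lowest located minimum, by 11.6 kcal/mol; both barriers are in electronic energy in the gas phase.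

Now the barriers, in the same order, starting from the level of the geometries. The step has a 12.5 kcal/mol barrier in electronic energy above the reactant at its lowest located minimum at B3LYP-D3(BJ)/def2-SVP in the gas phase. Next comes a 13.4 kcal/mol barrier in electronic energy above the reactant at its lowest located minimum at B3LYP-D3(BJ)/6-31G(d)//B3LYP-D3(BJ)/def2-SVP in the gas phase. Then there is an 18.1 kcal/mol barrier in electronic energy above the reactant at its lowest located minimum at ωB97X-D/def2-SVP//B3LYP-D3(BJ)/def2-SVP in the gas phase. The fourth value is a 22.1 kcal/mol barrier in electronic energy above the reactant at its lowest located minimum at ωB97X-D/6-311+G(d,p)//B3LYP-D3(BJ)/def2-SVP in the gas phase. The last of the five is a 24.1 kcal/mol barrier in electronic energy above the reactant at its lowest located minimum at M06-2X/6-311+G(d,p)//B3LYP-D3(BJ)/def2-SVP in the gas phase.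

Now the other end of the path, with the allene in hand. The step has a reaction energy that comes to -19.4 kcal/mol in electronic energy between the reactant and the product, each at its lowest located minimum at B3LYP-D3(BJ)/def2-SVP in the gas phase. Next comes a reaction energy that comes to -17.8 kcal/mol in electronic energy between the reactant and the product, each at its lowest located minimum at B3LYP-D3(BJ)/6-31G(d)//B3LYP-D3(BJ)/def2-SVP in the gas phase. Then there is a reaction energy that comes to -19.3 kcal/mol in electronic energy between the reactant and the product, each at its lowest located minimum at ωB97X-D/def2-SVP//B3LYP-D3(BJ)/def2-SVP in the gas phase. The fourth value is a reaction energy that comes to -11.7 kcal/mol in electronic energy between the reactant and the product, each at its lowest located minimum at ωB97X-D/6-311+G(d,p)//B3LYP-D3(BJ)/def2-SVP in the gas phase. The last of the five is a reaction energy that comes to -11.0 kcal/mol in electronic energy between the reactant and the product, each at its lowest located minimum at M06-2X/6-311+G(d,p)//B3LYP-D3(BJ)/def2-SVP in the gas phase.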